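Notes on one step, as drawn: `C=C/[CH:1]=[CH:7]\[CH:9]=[CH:3]/[CH2:8]N1CCCC1>>C=C[CH2:1]/[CH:7]=[CH:9]\[CH:3]=[CH:8]\N1CCCC1`.

First thought on seeing these structures: the transition state should hold H8 roughly midway between C8 and C1, with the carbon chain between them delocalized. As drawn, from left to right, this step is a [1,5]-sigmatropic hydrogen shift.

H8 sits on C8, the carbon that also carries the pyrrolidine nitrogen, and the chain runs from there through C3, C9 and C7 to C1, which carries the vinyl group. The pyrrolidine ring has five atoms, nitrogen included, and none of its bonds changes. In the reactant the three double bonds run unbroken from the vinyl group to C3, and C8 stands outside that run. H8-C8 breaks and H8-C1 forms. Along the chain, C8-C3 and C9-C7 each rise to a double bond, while C3-C9 and C7-C1 each drop to a single bond. In the product the nitrogen stands on C8, now a doubly bonded carbon at the end of two conjugated double bonds.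

The forecaster reasoned that the nitrogen lone pair could delocalize into the developing chain and ease the transition state. It thought this help should bring the barrier under that of a plain chain with no amine on it. The forecaster argued that losing one conjugated double bond should roughly balance the gain of enamine conjugation. From that near balance it expected a central transition state. The two partial bonds to H8 should then be about equal in length, and the nitrogen on C8 should make the breaking one slightly longer than the forming one.

Now the calculation. Convention for these notes: what follows is free energy (harmonic, 1 atm) at ωB97X-D/def2-TZVP on geometries from B3LYP-D3(BJ)/def2-SVP in the gas phase, with each barrier counted from the reactant at its lowest located minimum, wherever nothing else is named. For the height of the climb, on the geometries optimised at B3LYP-D3(BJ)/def2-SVP, the saddle point's and those of the minima on both sides, the barrier in free energy (harmonic, 1 atm) above the reactant at its lowest located minimum in the gas phase comes to 30.7 kcal/mol at B3LYP-D3(BJ)/def2-SVP, 32.2 kcal/mol at B3LYP-D3(BJ)/def2-TZVP, 34.7 kcal/mol at ωB97M-V/def2-TZVP, 32.2 kcal/mol at ωB97X-D/def2-SVP and 34.0 kcal/mol at ωB97X-D/def2-TZVP. The blind forecast of 31.0 kcal/mol for the barrier in free energy (harmonic, 1 atm) above the reactant at its lowest located minimum at ωB97X-D/def2-TZVP//B3LYP-D3(BJ)/def2-SVP in the gas phase turned out 3.0 kcal/mol too low.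

For the step as a whole, the calculation has a -6.9 kcal/mol reaction energy between the reactant and the product, each at its lowest located minimum, in free energy (harmonic, 1 atm) at ωB97X-D/def2-TZVP//B3LYP-D3(BJ)/def2-SVP in the gas phase. At this level the step is more downhill than the near balance that the forecaster expected. What does a continuum medium do to this barrier? At B3LYP-D3(BJ)/def2-SVP, in electronic energy, the SMD (solvation model based on density) continuum model of acetonitrile in place of the gas phase moves the barrier, counted from the reactant at its lowest located minimum, by 0.2 kcal/mol: the two values count as about the same. At B3LYP-D3(BJ)/def2-SVP, in electronic energy, the SMD (solvation model based on density) continuum model of toluene in place of the gas phase moves the barrier, counted from the reactant at its lowest located minimum, by 0.0 kcal/mol: the two values count as about the same.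

Now the path itself. The path runs in one stage, and along the path H8-C8 and H8-C1 change together.

Next, the contacts of the moving hydrogen. H8 leaves from an H8-C8 distance of 1.11 Å at the reactant end of the path. The saddle point has an H8-C8 distance of 1.39 Å at the transition state. The forecast of 1.43 Å for H8-C8 turned out 0.04 Å too long, which counts as a hit.

On the forming side, the product end of the path has an H8-C1 distance of 1.11 Å at the product end of the path. The saddle point has an H8-C1 distance of 1.54 Å at the transition state. The forecast of 1.40 Å for H8-C1 turned out 0.14 Å too short.

Bonding comes next. In these notes, bond orders are Wiberg bond orders in the IAO basis and charges are IAO charges, at B3LYP-D3(BJ)/def2-SVP. The two bonds to H8 have an H8-C8 bond order of 0.49 at the transition state and an H8-C1 bond order of 0.38. Along the chain the same structure has a C8-C3 bond order of 1.28 and a C9-C7 bond order of 1.48, the two bonds drawn double in the product. The two drawn double in the reactant carry a C3-C9 bond order of 1.44 at the transition state and a C7-C1 bond order of 1.32.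

Then the position of the saddle point on the way across. H8-C8 has covered 47% of the way to its product bond order, and H8-C1 has covered 41% of the way to its product bond order. On average the two forming and breaking bonds stand at 44% of their change in bond order. The calculation assigns the step a synchronicity of 0.93 at the transition state. The blind forecast that the transition state would be central holds: this is a central transition state.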